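What bonds change in the step `C1O[C@H:8]2C[C@H:3]2[O:4]1>>C1O[CH2:8]C[C-:3]=[O+:4]1`, and what barrier does the calculation give for it? Its class: steps of two public data sets, computed anew, in which bonds between the same elements form, break and change their order in the same pattern.

The bond C8-H3 has to be made, and the bonds C3-H3 and C8-C3 have to be broken, while O4-C3, drawn single in the reactant, rises to a double bond. The reactant is one neutral molecule of two fused rings that share the C8-C3 bond. The three-membered ring is all carbon: C8, C3 and an unlabelled methylene carbon. The five-membered ring runs from C3 through O4 to a second unlabelled methylene carbon, on to an unlabelled ring oxygen and back to C8. C3 thus bears O4, H3 and two ring carbons; C8 bears the unlabelled oxygen, a hydrogen with no label and two ring carbons. No other substituent stands on either ring: the skeleton holds four carbons and two oxygens. H3 leaves C3 and ends on C8, the neighbour to which C3 is bonded in the reactant, and the link between these two carbons is cut in the same step. At the saddle point C8, H3 and C3 form a three-membered ring of reacting atoms, and O4-C3 lies outside that ring. The product is an isomer of the reactant with a single six-membered ring, in which the unlabelled methylene carbon of the old three-membered ring now stands between C8 and C3. C8 has become a methylene carbon holding the former H3; C3 bears no hydrogen and is drawn with a formal negative charge, doubly bonded to O4, which is drawn with a formal positive charge.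

The geometries come from B3LYP-D3(BJ)/def2-SVP; the barriers, electronic energies in the gas phase, count from the minimum at the reactant end of the path. At B3LYP/def2-SVP this step's barrier is 59.6 kcal/mol, at B3LYP-D3(BJ)/def2-SVP 59.0 kcal/mol: a move by -0.6 kcal/mol. For that change the class's median is -0.3 kcal/mol over 223 steps computed alike; eight of ten lie between -0.6 kcal/mol and +0.2 kcal/mol; this step lies at the lower edge of that span. Between B3LYP/def2-SVP and B3LYP-D3(BJ)/def2-SVP the class's median move is small, -0.3 kcal/mol: on a next step of this class computed alike it is the allowance that counts: 0.5 kcal/mol around the barrier at B3LYP/def2-SVP with the median added, as in eight of ten or more of these steps. For this step too the sum came within the allowance: 59.3 kcal/mol, 0.3 kcal/mol from its barrier at B3LYP-D3(BJ)/def2-SVP; taken as it is, the barrier at B3LYP/def2-SVP misses that at B3LYP-D3(BJ)/def2-SVP by 0.6 kcal/mol; this step is one of the 223 steps counted.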